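The starting molecule `C/[CH:3]=[CH:2]\[C:6](N)=[C:1](\C)O` is an open chain of four reacting carbons, C3, C2, C6 and C1. C3 carries a methyl group and a hydrogen. C2 carries a hydrogen alone. C6 carries the amino group, and C1 carries both a methyl group and the hydroxyl group.

What must happen to reach `C[C@H:3]1[CH:2]=[C:6](N)[C@:1]1(C)O`? The two chain ends are joined, so the C1-C3 bond forms and a ring closes. C1-C6 drops to a single bond, C6-C2 rises to a double bond, and C2-C3 drops to a single bond. At the saddle point the reacting atoms form a ring of four atoms.

Where were the structures found? The saddle point and the minima on both sides of it were optimised at B3LYP-D3(BJ)/def2-SVP, and every other level is a single point on those geometries. A convention comes next: energies are given in electronic energy at B3LYP-D3(BJ)/def2-SVP in the gas phase, unless something else is named, and a barrier is counted from the minimum at the reactant end of the path.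

How high is the climb at the level of the geometries? The calculation gives a barrier of 48.6 kcal/mol in electronic energy above the minimum at the reactant end of the path at B3LYP-D3(BJ)/def2-SVP in the gas phase. Across the step it gives a reaction energy of 7.8 kcal/mol in electronic energy between the minima at the two ends of the path at B3LYP-D3(BJ)/def2-SVP in the gas phase.

What does the same functional give with its dispersion term taken away? The calculation then gives a barrier of 49.3 kcal/mol in electronic energy above the minimum at the reactant end of the path at B3LYP/def2-SVP//B3LYP-D3(BJ)/def2-SVP in the gas phase. For the ring closure it gives a reaction energy of 7.8 kcal/mol in electronic energy between the minima at the two ends of the path at B3LYP/def2-SVP//B3LYP-D3(BJ)/def2-SVP in the gas phase. As for the term itself, at B3LYP-D3(BJ)/def2-SVP, in electronic energy, the D3(BJ) dispersion term moves the barrier, counted from the minimum at the reactant end of the path, by 0.7 kcal/mol, which counts as about the same.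

What does the other functional, with its own basis set, give for the step? For the closure of the chain the calculation gives a reaction energy of 3.9 kcal/mol in electronic energy between the minima at the two ends of the path at ωB97M-V/def2-TZVP//B3LYP-D3(BJ)/def2-SVP in the gas phase. For the climb to the saddle point it gives a barrier of 50.5 kcal/mol in electronic energy above the minimum at the reactant end of the path at ωB97M-V/def2-TZVP//B3LYP-D3(BJ)/def2-SVP in the gas phase.

How does that number stand against the one at the level of the geometries? According to the calculation, going from B3LYP-D3(BJ)/def2-SVP to ωB97M-V/def2-TZVP//B3LYP-D3(BJ)/def2-SVP, in electronic energy in the gas phase, raises the barrier, counted from the minimum at the reactant end of the path, by 2.0 kcal/mol.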